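`O=[S:4]1(=O)[CH2:8][CH:2]=[C:1](c2ccc(F)cc2)[CH2:3]1`

Two oxygens sit on the sulfur S4 and a para-fluorophenyl group sits on C1 in the step as drawn: `O=[S:4]1(=O)[CH2:8][CH:2]=[C:1](c2ccc(F)cc2)[CH2:3]1>>O=[S:4]=O.Fc1ccc([C:1]([CH:2]=[CH2:8])=[CH2:3])cc1`.

As drawn, from left to right, this step is a cheletropic loss of sulfur dioxide from a 3-sulfolene to a diene.

How is the ring of the reactant built? It has five atoms, S4, C8, C2, C1 and C3, and its one carbon-carbon double bond joins C2 and C1. S4 closes the ring through two methylene carbons, C8 and C3, and carries its two oxygens outside the ring.

What sits on each carbon? C8 bears two hydrogens and is bonded to C2, which bears one hydrogen. C3 also bears two hydrogens and is bonded to C1, which bears no hydrogen and carries the aryl group. The two carbon-sulfur bonds therefore differ as drawn: C3 stands next to the aryl-bearing carbon, C8 next to the hydrogen-bearing one. The fluorine lies on the benzene ring, opposite the carbon joined to C1.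

Which bonds change? Two bonds break, C8-S4 and C3-S4, and both belong to the one sulfur. No bond forms between atoms that were unbonded. Among the carbons, C8-C2 rises to a double bond, C1-C3 rises to a double bond, and C2-C1 drops to a single bond.

What is new in the products? S4 bears its two oxygens and is bonded to no carbon. The four carbons form an open chain with a double bond at each end, C3 and C8 now being terminal methylene groups, while C1 keeps the aryl group and C2 its hydrogen.

Gas phase, electronic energies, barriers from the reactant at its lowest located minimum; the geometries come from B3LYP-D3(BJ)/def2-SVP. At B3LYP/def2-SVP this step's barrier is 20.5 kcal/mol, at B3LYP-D3(BJ)/def2-SVP 19.9 kcal/mol: a move by -0.6 kcal/mol. In its class, 477 steps computed alike, the same change comes to 0.0 kcal/mol in the median and to between -1.0 kcal/mol and +1.1 kcal/mol in eight of ten: this step lies inside that span. A small median move, 0.0 kcal/mol: on a next step of this class computed alike allow for 1.1 kcal/mol around the barrier at B3LYP/def2-SVP with the median added: so near the sum came to the barrier at B3LYP-D3(BJ)/def2-SVP in eight of ten or more of these steps. For this step too the sum came within the allowance: 20.5 kcal/mol, 0.6 kcal/mol from its barrier at B3LYP-D3(BJ)/def2-SVP. On the same geometries the more reliable ωB97M-V/def2-TZVP gives this step a barrier of 33.9 kcal/mol.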